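Bonds to make and break in `COC/[C:5]([CH-:3][N+:1]#[C:8]C)=[N:2]\C>>COC[c:5]1[cH:3][n:1][c:8](C)[n:2]1C`: C8-N2 is the one new bond, and nothing breaks outright. The rest is a reshuffling of bond order. C3-C5 rises to a double bond, C5-N2 drops to a single bond, and C8-N1 drops from a triple to a double bond.

Read the reactant as an open chain of five heavy atoms: C8, N1, C3, C5, N2, in that order. C8 carries a methyl group, C3 a single hydrogen, C5 the methoxymethyl group, and N2 another methyl group. N1 carries nothing beyond its two chain neighbours. The drawing puts a formal plus on N1 and a formal minus on C3, and these cancel. The product has no formal charges at all.

The two ends of the chain, C8 and N2, are the atoms that have to meet. Joining them closes a ring, and no atom enters or leaves, so reactant and product are isomers. The product, `COC[c:5]1[cH:3][n:1][c:8](C)[n:2]1C`, is an imidazole with five ring atoms: C5, C3, N1, C8 and N2.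

Now the electron bookkeeping, as curved arrows round the chain. The pair on C3 goes into C3-C5; the second pair of C5-N2 moves out onto N2; a pair from N2 goes into the new C8-N2 bond; and one pair of C8-N1 ends up on N1, where it cancels the formal plus. Every group stays on its atom throughout. In the product, N2 is the ring nitrogen with a methyl group and N1 the ring nitrogen with none.

All of this is one step, with one saddle point between the open chain and the product. How high is that saddle point?

No structure was relaxed in a solvent: each number there rests on single points at the gas-phase geometries and is set against the gas phase; energies are electronic, at B3LYP-D3(BJ)/def2-SVP, the barrier counted from the minimum at the reactant end of the path; 0.5 kcal/mol or less counts as about the same. The calculation gives this step a barrier of 1.5 kcal/mol in the gas phase. With the conductor-like model, acetonitrile raises the barrier by 1.1 kcal/mol; toluene raises it by 0.6 kcal/mol. With SMD, acetonitrile raises the barrier by 1.1 kcal/mol; toluene raises it by 0.5 kcal/mol: the second counts as about the same as in the gas phase. For each solvent the two continuum models, the conductor-like one and SMD, give barriers within 0.5 kcal/mol of each other. The charges are IAO charges. The labelled atoms are the five chain atoms N1, N2, C3, C5 and C8 of the reactant as drawn, with C8-N2 forming, C3-C5 rising to a double bond, C8-N1 dropping from triple to double and C5-N2 dropping to a single bond. At the transition state the labelled atoms bear about as much charge, signs aside, as at the reactant end of the path. In every 100 steps computed alike whose labelled atoms bear about as much charge, signs aside, at the transition state, acetonitrile in the conductor-like model lowers the barrier in 46, raises it in 18 and leaves it about the same in 36: this step belongs to the 18 with the higher barrier; in SMD acetonitrile raises this step's barrier.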